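The bonds to make and the bonds to change, by atom label, come straight off the drawn scheme: `CC(=O)[C:8]#[N+:3][O-:7].CC[C:6]#[C:2]C(=O)OC>>CC[c:6]1[c:8](C(C)=O)[n:3][o:7][c:2]1C(=O)OC`. As drawn, from left to right, this step is a 1,3-dipolar cycloaddition of a nitrile oxide to an alkyne. Two bonds form, C8-C6 and O7-C2, and each one joins the two molecules. Each molecule brings one triple bond to the job: C8-N3 in the nitrile oxide and C6-C2 in the alkyne. In a Kekulé drawing of the product, each of these is a double bond. The nitrile oxide offers three reacting atoms in a row: C8, triple-bonded to N3, and N3, singly bonded to O7. N3 carries a formal positive charge and O7 a formal negative one. C8 also bears an acetyl group, so a ketone carbonyl stands directly on the carbon that has to bond to the alkyne. The alkyne is internal, with no hydrogen on either end. C6 bears an ethyl group and C2 a methyl ester, so the two ends differ and the pairing as drawn is worth noting: the carbon of the nitrile oxide bonds to the ethyl-bearing end, and its oxygen bonds to the ester-bearing end. At the saddle point the reacting atoms form a ring of five atoms. The product is a five-membered isoxazole ring with no formal charges left, carrying the acetyl, ethyl and methyl ester groups on its three carbons. Every atom of both starting molecules is in this one product. On geometries from B3LYP-D3(BJ)/def2-SVP throughout: electronic energies in the gas phase, with barriers from the separated molecules. This step's barrier reads 15.6 kcal/mol at M06-2X/def2-TZVP and 12.9 kcal/mol at ωB97M-V/def2-TZVP, a move by -2.7 kcal/mol. Eight of ten of the 107 steps of its class computed alike show a move between -3.8 kcal/mol and -1.5 kcal/mol, with a median of -2.9 kcal/mol: this step lies inside that span. Add the class's median to a barrier at M06-2X/def2-TZVP: in eight of ten or more of these steps the sum lay within 1.4 kcal/mol of the barrier at ωB97M-V/def2-TZVP; on a next step of the class allow for as much. For this step the sum is 12.7 kcal/mol and the barrier at ωB97M-V/def2-TZVP 12.9 kcal/mol: 0.2 kcal/mol apart, within the allowance.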